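Exam question: what does the transition state of `C[C:8]#[N+:1][CH2-:6].N#CC[C:3]1=[CH:4]CCCC1>>C[C:8]1=[N:1][CH2:6][C@H:4]2CCCC[C@@:3]12CC#N` look like, and what does it cost to reach it?

On seeing the structures, the forecaster reasoned that the charge-rich terminus C6 should be the nucleophilic site and should pair with the less substituted alkene carbon C4. As drawn, from left to right, this step is a 1,3-dipolar cycloaddition of a nitrile ylide to an alkene. Partner A is `[CH2-:6][N+:1]#[C:8]C`, which bears N1, C6 and C8, and partner B is `N#CC[C:3]1=[CH:4]CCCC1`, which bears C3 and C4.

In partner A, C8 carries a methyl group and stands in a triple bond to N1, which bears the formal positive charge, while the methylene end C6 bears the formal negative charge. In partner B, the double bond C3-C4 lies in a six-membered ring, C3 carries the cyanomethyl group, and C4 carries one hydrogen. Read off the drawing, two bonds form, C8-C3 and C6-C4, and C3-C4 drops to a single bond. The product holds a five-membered ring fused to the six-membered one. C8 and N1 stand in a double bond in the product, and C3 has become a quaternary center.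

The forecaster argued that the cyanomethyl group should polarize the alkene only weakly. It reasoned that C3 should be the harder end to bond, since a quaternary center would have to be built there. The forecaster expected the two bonds to differ at the transition state, with C6-C4 the shorter and C8-C3 clearly the longer. The forecaster judged the dipole very reactive and expected a strongly exothermic change; it concluded that the transition state should lie early on the path. The forecaster assumed that the free-energy barrier above the complex would come mainly from organizing the two partners and from building the center at C3.

For the calculation, the level is PBE0-D3(BJ)/def2-TZVP//B3LYP-D3(BJ)/def2-SVP in the gas phase, the energies are given in free energy (low modes after Grimme, 1 M) and a barrier is counted from the complex of the two partners, unless something else is named. The charges are IAO charges and the bond orders are of Wiberg's kind, in the IAO basis, at B3LYP-D3(BJ)/def2-SVP.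

Geometry comes first. The path runs in one stage, and its saddle point has a single imaginary frequency of 392i cm-1. In the optimised structure the forming bond at C8 appears as C8-C3 at 2.36 Å at the transition state. The forecast of 2.60 Å for C8-C3 is 0.24 Å longer than the calculated value. For the forming bond at C4, the same structure has C6-C4 at 2.45 Å. The forecast of 2.20 Å for C6-C4 is 0.25 Å shorter than the calculated value. Side by side, C6-C4 at the transition state, 2.45 Å, is longer than C8-C3, 2.36 Å. The forecast that C6-C4 would be the shorter of the two does not hold. The path ends with C8-C3 at 1.54 Å at the product end of the path and C6-C4 at 1.54 Å.

Bond orders measure how far the two bonds have come, and here the bond order of C8-C3 at the transition state, 0.26, and that of C6-C4, 0.28, are about the same. C8-C3 stands at 27% of its change in bond order at the transition state, and C6-C4 stands at 28% of its change in bond order. The two forming bonds have made 27% of their change in bond order on average. For the position of the saddle point on the path, the blind forecast that the transition state would be early holds: this is an early transition state.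

On the timing of the pair, C6-C4 and C8-C3 are about equally far along at the transition state, and along the path C6-C4 and C8-C3 change together. The imaginary mode gives its own view of the motion: of the stretching of the two forming bonds in the imaginary mode, C6-C4 makes up 62%. The bonds already present in the partners carry their own values, a bond order of 1.58 for C3-C4 at the transition state and a bond order of 1.42 for C6-N1.

Now the energy of the encounter. The frontier orbitals place the HOMO of partner A at -5.3 eV at B3LYP-D3(BJ)/def2-SVP and the HOMO of partner B at -7.0 eV at B3LYP-D3(BJ)/def2-SVP. Across the two partners, the gap from the HOMO of partner B to the LUMO of partner A at B3LYP-D3(BJ)/def2-SVP, 6.8 eV, is larger than the gap from the HOMO of partner A to the LUMO of partner B at B3LYP-D3(BJ)/def2-SVP, 5.2 eV. Reaching the geometry of the saddle point costs each partner energy, and the electronic distortion energy of partner A at B3LYP-D3(BJ)/def2-SVP in the gas phase, 13.4 kcal/mol, is larger than that of partner B, 8.9 kcal/mol. Against that cost stands an electronic interaction energy of -18.5 kcal/mol between the two distorted partners at the transition state at B3LYP-D3(BJ)/def2-SVP in the gas phase.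

For the step as a whole, the calculation arrives at a -60.2 kcal/mol reaction energy in free energy (low modes after Grimme, 1 M) between the minima at the two ends of the path at PBE0-D3(BJ)/def2-TZVP//B3LYP-D3(BJ)/def2-SVP in the gas phase. One measure of the climb is a 3.9 kcal/mol barrier in electronic energy above the separated molecules at B3LYP-D3(BJ)/def2-SVP in the gas phase. The measure that the question asks for is a 13.2 kcal/mol barrier in free energy (low modes after Grimme, 1 M) above the complex of the two partners at PBE0-D3(BJ)/def2-TZVP//B3LYP-D3(BJ)/def2-SVP in the gas phase. The blind forecast of 14.0 kcal/mol for the barrier in free energy (low modes after Grimme, 1 M) above the complex of the two partners at PBE0-D3(BJ)/def2-TZVP//B3LYP-D3(BJ)/def2-SVP in the gas phase lies 0.8 kcal/mol over the calculated value and counts as a hit.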